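Only one bond has to be made in `N#Cc1cccc([C:8]#[N+:1][CH-:5][C:4](C(F)(F)F)=[O:6])c1>>N#Cc1cccc(-[c:8]2[n:1][cH:5][c:4](C(F)(F)F)[o:6]2)c1`, namely C8-O6, and no bond is drawn as breaking outright. The step drawn here, read from left to right, is a ring closure of a C-acyl nitrile ylide to an oxazole. On the left stands an open chain. C8 carries the benzene ring with its cyano group and is joined by a triple bond to N1, which bears the formal positive charge. C5, the next atom along, bears the formal negative charge and one hydrogen. C4 carries the trifluoromethyl group and a double bond to O6. Joining the two ends of this chain closes a ring, and the product holds a five-membered one. The drawing also demands changes inside the chain: C4-O6 drops to a single bond, and C5-C4 gains double-bond character. C8-N1 is drawn triple on the left and as a ring bond on the right.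

This leaves several questions open. How far has the new bond come at the top of the path? What has happened by then to the bonds inside the chain? Does charge shift at either end of the closing gap? How high is the climb, and where does the step end?

For the answers that follow, the charges are IAO charges and the bond orders are of Wiberg's kind, in the IAO basis, at B3LYP-D3(BJ)/def2-SVP. The optimised saddle point shows C8-O6 at 2.49 Å at the transition state, to be set beside C8-O6 at 1.36 Å at the product end of the path. Its bond order there comes out as follows: the calculation has C8-O6 with a bond order of 0.17 at the transition state, and C8-O6 has covered 10% of the way to its product bond order. Inside the chain stand C5-C4 with a bond order of 1.27, C8-N1 with a bond order of 2.24 and C4-O6 with a bond order of 1.60. This is an early transition state.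

Now the two atoms of the closing gap. The ylide end of the path has C8 with a charge of 0.19 e at the reactant end of the path, next to C8 with a charge of 0.23 e at the transition state. The other end of the gap has O6 with a charge of -0.46 e at the reactant end of the path, next to O6 with a charge of -0.47 e at the transition state.

The height of the climb comes next, and unless something else is named, barriers are counted from the minimum at the reactant end of the path and given in electronic energy, in the gas phase, at ωB97M-V/def2-TZVP//B3LYP-D3(BJ)/def2-SVP. The computed step has a barrier that comes to 0.6 kcal/mol above the minimum at the reactant end of the path, in electronic energy at ωB97M-V/def2-TZVP//B3LYP-D3(BJ)/def2-SVP in the gas phase. What does a continuum medium do to the climb? Going from the gas phase to the SMD (solvation model based on density) continuum model of acetonitrile at B3LYP-D3(BJ)/def2-SVP, in electronic energy, raises the barrier, counted from the reactant at its lowest located minimum, by 2.1 kcal/mol. For the other medium examined, going from the gas phase to the SMD (solvation model based on density) continuum model of toluene at B3LYP-D3(BJ)/def2-SVP, in electronic energy, raises the barrier, counted from the reactant at its lowest located minimum, by 1.3 kcal/mol. The closed ring lies at the far end of the path, and the calculation places it at a reaction energy of -48.5 kcal/mol between the minima at the two ends of the path, in electronic energy at ωB97M-V/def2-TZVP//B3LYP-D3(BJ)/def2-SVP in the gas phase.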